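`CCCc1ccc(-[c:8]2[n:7][s:1][c:4](=O)[o:9]2)cc1`

A: C8 carries a propylphenyl ring, with the propyl group para to that link, and C4 carries an exocyclic carbonyl oxygen. Both sit in a five-membered ring of S1, N7, C8, O9 and C4. The reaction as drawn is `CCCc1ccc(-[c:8]2[n:7][s:1][c:4](=O)[o:9]2)cc1>>CCCc1ccc([C:8]#[N+:7][S-:1])cc1.O=[C:4]=[O:9]`.

B: What kind of step is that?

A: As drawn, from left to right, this step is a loss of carbon dioxide from a 1,3,4-oxathiazol-2-one to a nitrile sulfide.

B: Which bonds go?

A: C8-O9 and S1-C4 break. On the right, C8 and N7 are joined by a triple bond, N7 has a positive formal charge and S1 a negative one. C4 and O9 stand in carbon dioxide.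

B: What would one expect from those structures alone?

A: The forecaster reasoned that the closed ring had two strong bonds to break. It expected the departing carbon dioxide to supply the driving force. The forecaster argued that the nitrile sulfide would be a high-energy dipole with a weak nitrogen-sulfur bond. It concluded that the fragmentation would pay back only in part. The step should therefore cost energy overall, and the barrier should sit above the product.

B: Then how high is the saddle point?

A: Unless something else is named, an energy here is an electronic energy at ωB97M-V/def2-TZVP on geometries from B3LYP-D3(BJ)/def2-SVP in the gas phase, and a barrier is counted from the reactant at its lowest located minimum. The calculation arrives at a barrier in electronic energy above the reactant at its lowest located minimum at ωB97M-V/def2-TZVP//B3LYP-D3(BJ)/def2-SVP in the gas phase that comes to 41.0 kcal/mol. The blind forecast of 33.0 kcal/mol for the barrier in electronic energy above the reactant at its lowest located minimum at ωB97M-V/def2-TZVP//B3LYP-D3(BJ)/def2-SVP in the gas phase lies 8.0 kcal/mol under the calculated value.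

B: And from the other end of the count, the minimum on the path itself?

A: Starting there, the path has a barrier in electronic energy above the minimum at the reactant end of the path at ωB97M-V/def2-TZVP//B3LYP-D3(BJ)/def2-SVP in the gas phase that comes to 41.0 kcal/mol.

B: What do other levels give on those same structures?

A: Keeping the structures of the saddle point and of the minima on both sides as B3LYP-D3(BJ)/def2-SVP gave them, the barrier in electronic energy above the reactant at its lowest located minimum in the gas phase is 33.5 kcal/mol at B3LYP-D3(BJ)/def2-SVP, 32.8 kcal/mol at B3LYP-D3(BJ)/def2-TZVP, 39.6 kcal/mol at PBE0-D3(BJ)/def2-SVP, 37.6 kcal/mol at ωB97X-D/6-311+G(d,p) and 41.0 kcal/mol at ωB97M-V/def2-TZVP.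

B: Take them one at a time, from the level of the geometry.

A: First, in electronic energy in the gas phase, the change from B3LYP-D3(BJ)/def2-SVP to B3LYP-D3(BJ)/def2-TZVP//B3LYP-D3(BJ)/def2-SVP moves the barrier, counted from the reactant at its lowest located minimum, by 0.7 kcal/mol, which counts as about the same. Next, in electronic energy in the gas phase, the change from B3LYP-D3(BJ)/def2-SVP to PBE0-D3(BJ)/def2-SVP//B3LYP-D3(BJ)/def2-SVP raises the barrier, counted from the reactant at its lowest located minimum, by 6.1 kcal/mol. Then, in electronic energy in the gas phase, the change from B3LYP-D3(BJ)/def2-SVP to ωB97X-D/6-311+G(d,p)//B3LYP-D3(BJ)/def2-SVP raises the barrier, counted from the reactant at its lowest located minimum, by 4.1 kcal/mol.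

B: And the continuum models?

A: To begin with, going from the gas phase to a conductor-like polarizable continuum model of toluene at B3LYP-D3(BJ)/def2-SVP, in electronic energy, moves the barrier, counted from the reactant at its lowest located minimum, by 0.7 kcal/mol, which counts as about the same. Next, going from the gas phase to a conductor-like polarizable continuum model of acetonitrile at B3LYP-D3(BJ)/def2-SVP, in electronic energy, lowers the barrier, counted from the reactant at its lowest located minimum, by 1.4 kcal/mol. Finally, going from the gas phase to the SMD (solvation model based on density) continuum model of acetonitrile at B3LYP-D3(BJ)/def2-SVP, in electronic energy, lowers the barrier, counted from the reactant at its lowest located minimum, by 1.7 kcal/mol.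

B: Where does the step lead?

A: The path ends with a reaction energy of 17.1 kcal/mol in electronic energy between the minima at the two ends of the path at ωB97M-V/def2-TZVP//B3LYP-D3(BJ)/def2-SVP in the gas phase. It also has a reaction energy of 8.4 kcal/mol in electronic energy between the minima at the two ends of the path at B3LYP-D3(BJ)/def2-SVP in the gas phase. The two sides show a reaction energy of 21.7 kcal/mol in electronic energy between the separate, relaxed molecules of the two sides at ωB97M-V/def2-TZVP//B3LYP-D3(BJ)/def2-SVP in the gas phase. The blind forecast of 8.0 kcal/mol for the reaction energy in electronic energy between the separate, relaxed molecules of the two sides at ωB97M-V/def2-TZVP//B3LYP-D3(BJ)/def2-SVP in the gas phase lies 13.7 kcal/mol under the calculated value.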